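The question is which bonds change in `CCOC(=O)[C@@H:3]([CH:1]=[CH2:8])[N+:7](C)(C)[O-:9]>>CCOC(=O)/[CH:3]=[CH:1]/[CH2:8][O:9][N:7](C)C`, and what barrier the calculation gives for this step beside the steps of its class. C3 bears one hydrogen, the ethyl ester group, the vinyl group made up of C1 and C8, and the nitrogen N7, and as drawn it is a stereocentre. N7 carries two methyl groups and the oxygen O9, with a formal positive charge on N7 and a formal negative charge on O9. C8 is the terminal methylene carbon of the vinyl group. As drawn, from left to right, this step is a [2,3]-Meisenheimer rearrangement of an allylic amine oxide. The C3-N7 bond breaks, which parts the nitrogen from the carbon that carries the ester group. C8-O9 forms, between the oxide oxygen and the methylene carbon. C8-C1 drops to a single bond, and C1-C3 rises to a double bond. In the product `CCOC(=O)/[CH:3]=[CH:1]/[CH2:8][O:9][N:7](C)C`, O9 now bears C8 and N7, N7 carries no formal charge, and C3 bears the ester group and one hydrogen on a double bond drawn trans, with C8 on C1. Geometries from B3LYP-D3(BJ)/def2-SVP; on them electronic energies in the gas phase, barriers from the reactant at its lowest located minimum. The barrier of this step: 3.2 kcal/mol at B3LYP-D3(BJ)/def2-SVP; 12.1 kcal/mol at ωB97M-V/def2-TZVP; the move, +8.9 kcal/mol. In its class 91 steps are computed alike, median move +10.7 kcal/mol; eight of ten are found in the span from +8.9 kcal/mol to +11.9 kcal/mol: this step lies at the lower edge of that span. Take the barrier at B3LYP-D3(BJ)/def2-SVP of a next step computed alike and add the median of its class; the barrier at ωB97M-V/def2-TZVP should lie within 1.8 kcal/mol of that: among the steps counted the allowance covered eight of ten or more. Left as they are, this step's two barriers are 8.9 kcal/mol apart; with the median added the sum reads 13.9 kcal/mol and misses by 1.8 kcal/mol: within the allowance. This step belongs to the 91 steps counted.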